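`O=[N+]([O-])c1ccc([C:1]([O:8][CH2:3][CH:6]=[CH2:9])=[CH2:4])cc1`

Note to self: read the drawing before anything else. C1 carries a benzene ring with a nitro group para to it, and the same carbon holds O8 and a double bond to the methylene end C4. O8 leads on to the allyl group: C3 is its methylene next to oxygen, C6 its middle carbon and C9 its terminal methylene, with a double bond between C6 and C9. The step as drawn: `O=[N+]([O-])c1ccc([C:1]([O:8][CH2:3][CH:6]=[CH2:9])=[CH2:4])cc1>>O=[N+]([O-])c1ccc([C:1](=[O:8])[CH2:4][CH2:9][CH:6]=[CH2:3])cc1`.

As drawn, from left to right, this step is a Claisen-type [3,3]-sigmatropic rearrangement of an allyl vinyl or allyl aryl ether, sulfide or amine.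

C4-C9 forms and O8-C3 breaks. C1-O8 rises to a double bond, C3-C6 rises to a double bond, C4-C1 drops to a single bond and C6-C9 drops to a single bond. At the transition state the reacting atoms form a ring of six atoms in a boat, lying roughly as in the boat form of cyclohexane.

What should the barrier be, from the structures alone? The forecaster reasoned from the parent system. The forecaster reasoned that the aryl group on C1 would stabilise the partial charge developing on the carbon framework and that this would lower the barrier a little. The boat geometry should raise the barrier. For the whole step, the forecaster reasoned that swapping a carbon-carbon double bond and a carbon-oxygen single bond for a carbon-oxygen double bond and a carbon-carbon single bond should release energy. It expected the conjugation of the aryl group with the new ketone to add to that release.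

Now the numbers. The setting, unless another is named: electronic energy, ωB97M-V/def2-TZVP//B3LYP-D3(BJ)/def2-SVP, the gas phase, with a barrier measured from the reactant at its lowest located minimum. The saddle point stands at a barrier of 33.9 kcal/mol at ωB97M-V/def2-TZVP//B3LYP-D3(BJ)/def2-SVP in the gas phase, in electronic energy, above the reactant at its lowest located minimum. The blind forecast of 32.0 kcal/mol for the barrier in electronic energy above the reactant at its lowest located minimum at ωB97M-V/def2-TZVP//B3LYP-D3(BJ)/def2-SVP in the gas phase proved 1.9 kcal/mol too low, which counts as a hit.

Next, the kinds of energy. Zero-point energy is the vibrational energy a molecule keeps even in its lowest vibrational state. With that term included, the calculation has a barrier of 32.7 kcal/mol at ωB97M-V/def2-TZVP//B3LYP-D3(BJ)/def2-SVP in the gas phase, in electronic energy with zero-point energy, above the reactant at its lowest located minimum. Going from electronic energy to electronic energy with zero-point energy at B3LYP-D3(BJ)/def2-SVP in the gas phase lowers the barrier, counted from the reactant at its lowest located minimum, by 1.2 kcal/mol. Enthalpy comes next, with a barrier of 32.3 kcal/mol at ωB97M-V/def2-TZVP//B3LYP-D3(BJ)/def2-SVP in the gas phase, in enthalpy, above the reactant at its lowest located minimum. Going from electronic energy to enthalpy at B3LYP-D3(BJ)/def2-SVP in the gas phase lowers the barrier, counted from the reactant at its lowest located minimum, by 1.6 kcal/mol. Free energy then gives a barrier of 33.7 kcal/mol at ωB97M-V/def2-TZVP//B3LYP-D3(BJ)/def2-SVP in the gas phase, in free energy (harmonic, 1 atm), above the reactant at its lowest located minimum. Going from electronic energy to free energy (harmonic, 1 atm) at B3LYP-D3(BJ)/def2-SVP in the gas phase moves the barrier, counted from the reactant at its lowest located minimum, by 0.2 kcal/mol: the two values count as about the same. A change of standard state gives a barrier of 33.7 kcal/mol at ωB97M-V/def2-TZVP//B3LYP-D3(BJ)/def2-SVP in the gas phase, in free energy (harmonic, 1 M), above the reactant at its lowest located minimum. Treating the low modes separately gives a barrier of 33.5 kcal/mol at ωB97M-V/def2-TZVP//B3LYP-D3(BJ)/def2-SVP in the gas phase, in free energy (low modes after Grimme, 1 atm), above the reactant at its lowest located minimum. Going from electronic energy to free energy (low modes after Grimme, 1 atm) at B3LYP-D3(BJ)/def2-SVP in the gas phase moves the barrier, counted from the reactant at its lowest located minimum, by 0.4 kcal/mol: the two values count as about the same. The same treatment at the other standard state leaves a barrier of 33.5 kcal/mol at ωB97M-V/def2-TZVP//B3LYP-D3(BJ)/def2-SVP in the gas phase, in free energy (low modes after Grimme, 1 M), above the reactant at its lowest located minimum.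

Turning to the level of theory, the barrier in electronic energy above the reactant at its lowest located minimum in the gas phase, always with the saddle point and the minima on both sides as optimised at B3LYP-D3(BJ)/def2-SVP, comes to 27.9 kcal/mol at B3LYP-D3(BJ)/def2-SVP, 26.9 kcal/mol at B3LYP-D3(BJ)/def2-TZVP, 30.1 kcal/mol at PBE0-D3(BJ)/def2-TZVP, 32.8 kcal/mol at ωB97X-D/6-311+G(d,p) and 33.9 kcal/mol at ωB97M-V/def2-TZVP. Set against the geometry's own level, in electronic energy in the gas phase, the change from B3LYP-D3(BJ)/def2-SVP to PBE0-D3(BJ)/def2-TZVP//B3LYP-D3(BJ)/def2-SVP raises the barrier, counted from the reactant at its lowest located minimum, by 2.2 kcal/mol. Likewise, in electronic energy in the gas phase, the change from B3LYP-D3(BJ)/def2-SVP to ωB97X-D/6-311+G(d,p)//B3LYP-D3(BJ)/def2-SVP raises the barrier, counted from the reactant at its lowest located minimum, by 4.9 kcal/mol.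

Last, where the step leads. The path closes with a reaction energy of -18.5 kcal/mol at B3LYP-D3(BJ)/def2-SVP in the gas phase, in electronic energy, between the minima at the two ends of the path. The calculation has a reaction energy of -19.1 kcal/mol at ωB97M-V/def2-TZVP//B3LYP-D3(BJ)/def2-SVP in the gas phase, in electronic energy, between the minima at the two ends of the path. The step also carries a reaction energy of -19.7 kcal/mol at ωB97M-V/def2-TZVP//B3LYP-D3(BJ)/def2-SVP in the gas phase, in electronic energy, between the reactant and the product, each at its lowest located minimum. The blind forecast of -21.0 kcal/mol for the reaction energy in electronic energy between the reactant and the product, each at its lowest located minimum at ωB97M-V/def2-TZVP//B3LYP-D3(BJ)/def2-SVP in the gas phase proved 1.3 kcal/mol too low, which counts as a hit.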